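What has to be made and broken in `CCOC(=O)/[CH:1]=[CH:9]/[O:5][CH2:4][C:8]#[CH:7]>>CCOC(=O)[C@H:1]([CH:7]=[C:8]=[CH2:4])[CH:9]=[O:5]`, and how high is the barrier of this step?

One bond has to be made, C1-C7, and one has to be broken, O5-C4. As drawn, from left to right, this step is a propargyl Claisen-type [3,3]-sigmatropic rearrangement to an allene.

Let us read the reactant along its chain. An ethyl ester group stands on C1, which also bears one hydrogen and is joined by a double bond to C9. C9 bears one hydrogen and O5, and the drawing puts the ester group and O5 on opposite sides of that double bond. O5 is an ether oxygen, and its second neighbour is C4, a methylene carbon. C4 is joined to C8, and C8 is joined by a triple bond to C7, the terminal alkyne carbon, which bears one hydrogen. The reactant as drawn holds no ring, and C1 and C7 are not bonded to each other.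

Now the remaining bonds. With O5-C4 lost, C9-O5 rises to a double bond and C1-C9 drops to a single bond. On the other side of the chain, C4-C8 rises to a double bond and C8-C7 drops from a triple to a double bond. At the saddle point the reacting atoms C1, C9, O5, C4, C8 and C7 form a ring of six atoms, and the ester carbonyl group is s-cis to the reacting C1-C9 double bond. The ester group takes no part in these changes: it remains on C1, and no bond of the ethyl part changes.

New in the product are an aldehyde group at C9 and an allene running from C7 through C8 to the methylene end C4. C1 is now a stereocentre bearing hydrogen, the ester group, C9 and C7.

In this class one molecule passes through the saddle point; level, geometries and harmonic frequencies: B3LYP-D3(BJ)/def2-SVP; an ideal gas, 298.15 K, 1 atm; barriers count from the reactant at its lowest located minimum.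

From electronic to Gibbs free energy a barrier adds three changes: zero-point energy, thermal enthalpy, and entropy times minus the temperature.

This reaction's barrier: 30.2 kcal/mol in electronic energy, 28.4 kcal/mol in free energy; the correction is -1.8 kcal/mol.

Four in five of 177 counted reactions of the class show a correction from -1.4 kcal/mol to +0.5 kcal/mol, median -0.6 kcal/mol; here it lies under that range.

Taking 0.6 kcal/mol off the electronic barrier of each of these reactions gave the one in free energy to within 1.1 kcal/mol in at least four cases in five: the margin to keep.

30.2 kcal/mol less 0.6 kcal/mol leaves 29.6 kcal/mol; computed: 28.4 kcal/mol; the gap, 1.2 kcal/mol, lies outside the margin.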